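`[H]/N=C1\OC[C@@H:8]1[NH2:1]`

An amino group and a hydrogen atom, H8, sit on the same ring carbon, C8, in the reaction drawn as `[H]/N=C1\OC[C@@H:8]1[NH2:1]>>N=C1OC[C-:8]1[NH3+:1]`. Sorted by what happens to the bonds, this step stands with steps that start from one molecule, from two public data sets, recomputed alike, in which likewise a hydrogen-nitrogen bond forms and a carbon-hydrogen bond breaks. In the steps of one class the same bonds change and the same ones share an atom; the members have at most 9 non-hydrogen atoms. The reactant is a neutral molecule built on a four-membered ring of three carbons and one oxygen. Beyond the amino nitrogen N1 and H8, C8 has two neighbours, both in the ring: a methylene carbon, which is bonded to the ring oxygen, and a carbon that bears a double bond to an imine nitrogen outside the ring and is itself bonded to the ring oxygen. That imine nitrogen carries one hydrogen, and N1 carries two hydrogens in the reactant. C8 is drawn with a defined configuration in the reactant. N1 is bonded directly to C8, so H8 moves between neighbouring atoms: C8-H8 breaks and N1-H8 forms. The product is new in two places: N1 is now an ammonium nitrogen with three hydrogens and a formal positive charge, and C8, with three neighbours left, bears a formal negative charge. Barriers from the minimum at the reactant end of the path, in electronic energy, in the gas phase, on geometries optimised at B3LYP-D3(BJ)/def2-SVP. At B3LYP-D3(BJ)/def2-SVP this step's barrier is 74.3 kcal/mol, at ωB97M-V/def2-TZVP 74.6 kcal/mol: a move by +0.3 kcal/mol. Over 223 steps of the class, computed alike, that change has a median of -0.8 kcal/mol; its middle eight tenths run from -2.2 kcal/mol to +1.9 kcal/mol: this step lies inside that span. The class's median move, -0.8 kcal/mol, is smaller than the allowance, so it is the allowance that counts; take the barrier at B3LYP-D3(BJ)/def2-SVP of a next step computed alike and add the median of its class; the barrier at ωB97M-V/def2-TZVP should lie within 2.7 kcal/mol of that: of the steps counted, eight of ten or more bear that out. With nothing added this step's barriers at B3LYP-D3(BJ)/def2-SVP and at ωB97M-V/def2-TZVP lie 0.3 kcal/mol apart; the class's median added gives a sum of 73.5 kcal/mol, 1.1 kcal/mol away: within the allowance; for this one step adding the median widens the miss. This step is one of the 223 steps counted.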